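Take the drawing and start with what sits on the reacting atoms: `CC[C@:6]1(C(=O)N(C)C)[CH2:7][C:4](=O)[O:5]1>>CC[C:6](C(=O)N(C)C)=[CH2:7].O=[C:4]=[O:5]`. As drawn, from left to right, this step is a loss of carbon dioxide from a beta-lactone ([2+2] cycloreversion to an alkene).

On the left you have one molecule, `CC[C@:6]1(C(=O)N(C)C)[CH2:7][C:4](=O)[O:5]1`, a four-membered ring of three carbons and one oxygen. What does C6 carry? An ethyl group and a dimethylamide group, the amide joined to C6 through its carbonyl carbon. With these two groups and two different ring neighbours, C6 is a stereocentre as drawn. C7 is the ring methylene, bearing two hydrogens. C4 is the lactone's carbonyl carbon, and O5 is the ring oxygen bridging C4 and C6.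

And on the right? Two molecules: the alkene `C=C(CC)C(=O)N(C)C` and carbon dioxide, `O=C=O`.

Which bonds are gone? C7-C4 breaks and C6-O5 breaks, two ring bonds that share no atom. Which bonds are new? No new pair of atoms is joined. Instead, C7-C6 rises to a double bond, which makes C7 a terminal methylene, and O5-C4 rises to a double bond. What becomes of the carbonyl oxygen on C4? It is the second oxygen of the carbon dioxide. C6 ends up as a doubly bonded alkene carbon, with its stereocentre gone.

In this class one molecule becomes two; both reaction energies are differences between the separate, relaxed molecules of the two sides, product side less reactant side; a single level serves throughout, B3LYP-D3(BJ)/def2-SVP in the gas phase, for geometries and harmonic frequencies too. In electronic energy the reaction energy is -6.8 kcal/mol, with zero-point energy -9.6 kcal/mol: this step's correction comes to -2.8 kcal/mol. Every vibration keeps some energy even at absolute zero, its zero-point energy; where one molecule splits, some of its vibrations turn into translation and rotation of the two parts, which takes from the product side's zero-point energy. For the 8,144 computed steps of whatever class in which one molecule becomes two, the largest with 24 non-hydrogen atoms, -3.8 kcal/mol is the median correction, and from -5.0 kcal/mol to -2.4 kcal/mol lie four in five; for any such step of a class not counted here: take 3.8 kcal/mol off its electronic reaction energy; margin 1.4 kcal/mol. In this class by itself 172 steps are counted: a median correction of -2.6 kcal/mol, with four in five from -3.2 kcal/mol to -2.3 kcal/mol; this step lies inside that range. With the class known, take 2.6 kcal/mol off a further step's electronic reaction energy to get the one with zero-point energy, with a margin of 0.6 kcal/mol, that range's farthest reach from its median; a margin here is on the correction alone, not on the reaction energy's own accuracy. Worked on this step, the rule by the count of molecules gives -10.6 kcal/mol; computed: -9.6 kcal/mol; 1.0 kcal/mol apart, inside the count's margin of 1.4 kcal/mol. By the class's median, -6.8 kcal/mol less 2.6 kcal/mol, the estimate for this step is -9.4 kcal/mol: a gap of 0.2 kcal/mol to the computed -9.6 kcal/mol, inside the class's margin of 0.6 kcal/mol; on this step the class's rule is the closer of the two.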